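A: Start with what sits on and next to the atoms of the bond that matters, in the simplest member, drawn with its labels: `[CH:5]1=[CH:9][CH2:6][S:4][CH:8]=[CH:2]1`. S4 is bonded to C6 and to C8 and carries nothing else. C6 is a methylene carbon, with two hydrogens, joined to S4 and to C9. C8 carries one hydrogen.

B: And the rest of the ring?

A: C9 is double-bonded to C5, C5 is singly bonded to C2, and C2 is double-bonded to C8. That is a ring of six atoms, one of them sulfur.

B: What happens to it?

A: Here is the reaction as drawn: `[CH:5]1=[CH:9][CH2:6][S:4][CH:8]=[CH:2]1>>[CH:5](/[CH:9]=[CH2:6])=[CH:2]/[CH:8]=[S:4]`. One bond breaks, S4-C6, and the ring becomes an open chain. In the drawing C6-C9 rises to a double bond, and so do C5-C2 and S4-C8. C9-C5 drops to a single bond, and so does C2-C8. The chain ends in a methylene group at C6 and in a carbon-sulfur double bond at C8.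

B: Where do the four members differ?

A: Only on C5. Count round the ring from S4 and you pass three bonds to reach C5, whichever way you go. C5 stands opposite S4, and it is two bonds from C6 by way of C9. The group that varies therefore touches neither atom of the breaking bond.

B: Which groups are they?

A: Besides the hydrogen member there are the phenoxy member `[CH:8]1=[CH:2][C:5](Oc2ccccc2)=[CH:9][CH2:6][S:4]1`, the 4-methoxyphenyl member `COc1ccc([C:5]2=[CH:9][CH2:6][S:4][CH:8]=[CH:2]2)cc1` and the 4-cyanophenyl member `N#Cc1ccc([C:5]2=[CH:9][CH2:6][S:4][CH:8]=[CH:2]2)cc1`. Read as drawn, they fall into three kinds. One has a bare hydrogen on C5. In the phenoxy member an oxygen atom stands on C5 and links it to a benzene ring. In the other two a benzene ring is joined to C5 through one of its own carbons, with the methoxy or the cyano group at the opposite corner of that benzene ring.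

B: What would one expect from the structures alone?

A: The forecaster reasoned that the transition state would have some polar character. It expected sulfur to take on partial negative charge as S4-C6 broke. The forecaster pictured C6 becoming electron-poor and that deficiency spreading through C9 onto C5. A group on C5 that donates electron density should then stabilise the transition state and lower the barrier. A group that withdraws should do the opposite.

B: And applied to these four?

A: Phenoxy was thought to be the strongest donor of the set, because its oxygen lone pair would feed straight into the cationic site. The forecaster expected the lowest barrier there. The 4-methoxyphenyl group would come next, donating less directly through its benzene ring. The forecaster judged that the 4-cyanophenyl group would lose the donor character, but that its benzene ring would still spread some charge. That member would stand third. The hydrogen member would have nothing on C5 to help and should have the highest barrier.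

B: How high do the barriers come out?

A: Energies are given in electronic energy at ωB97M-V/def2-TZVP//B3LYP-D3(BJ)/def2-SVP in the gas phase, unless something else is named, and a barrier is counted from the reactant at its lowest located minimum. The blind forecast that the barriers would rise in the order the phenoxy member, the 4-methoxyphenyl member, the 4-cyanophenyl member and the hydrogen member does not hold: in rising order of the barrier in electronic energy above the reactant at its lowest located minimum at ωB97M-V/def2-TZVP//B3LYP-D3(BJ)/def2-SVP in the gas phase: the phenoxy member, 28.5 kcal/mol; the 4-methoxyphenyl member, 30.1 kcal/mol; the hydrogen member, 31.9 kcal/mol; the 4-cyanophenyl member, 33.1 kcal/mol.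

B: How wide is that spread?

A: The series covers a range of 4.6 kcal/mol between the lowest and the highest value of the barrier in electronic energy above the reactant at its lowest located minimum at ωB97M-V/def2-TZVP//B3LYP-D3(BJ)/def2-SVP in the gas phase in the series.

B: And at the level that supplied the geometries?

A: The same four members give a range of 4.7 kcal/mol between the lowest and the highest value of the barrier in electronic energy above the reactant at its lowest located minimum at B3LYP-D3(BJ)/def2-SVP in the gas phase in the series.

B: Put the hydrogen member and the 4-cyanophenyl member side by side there.

A: The calculation assigns a barrier for the hydrogen member of 24.1 kcal/mol in electronic energy above the reactant at its lowest located minimum at B3LYP-D3(BJ)/def2-SVP in the gas phase. Beside it stands a barrier for the 4-cyanophenyl member of 25.2 kcal/mol in electronic energy above the reactant at its lowest located minimum at B3LYP-D3(BJ)/def2-SVP in the gas phase.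

B: Now the saddle point itself.

A: One convention for the bonds and atoms: by bond order is meant the Wiberg bond order in the IAO basis, by charge the IAO charge, at B3LYP-D3(BJ)/def2-SVP.

B: Where does S4-C6 stand at that point?

A: The transition state is late in all four members. S4-C6 has covered 76% of the way to its product bond order at the transition state of the hydrogen member, and S4-C6 has covered 74% of the way to its product bond order at the transition state of the phenoxy member. S4-C6 has covered 75% of the way to its product bond order at the transition state of the 4-methoxyphenyl member, and S4-C6 has covered 79% of the way to its product bond order at the transition state of the 4-cyanophenyl member.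

B: What do the two atoms of that bond carry in each member?

A: The optimised saddle point of the phenoxy member has a charge of -0.06 e on S4 at the transition state of the phenoxy member and a charge of -0.20 e on C6. For the 4-methoxyphenyl member we have a charge of -0.04 e on S4 at the transition state of the 4-methoxyphenyl member and a charge of -0.21 e on C6. The other two members show a charge of -0.02 e on S4 at the transition state of the hydrogen member and a charge of -0.21 e on C6, then a charge of -0.02 e on S4 at the transition state of the 4-cyanophenyl member and a charge of -0.21 e on C6.

B: Now the step from end to end, ring against open chain.

A: In rising order of the reaction energy in electronic energy between the reactant and the product, each at its lowest located minimum at ωB97M-V/def2-TZVP//B3LYP-D3(BJ)/def2-SVP in the gas phase: the phenoxy member, 16.0 kcal/mol; the hydrogen member, 18.2 kcal/mol, and the 4-methoxyphenyl member, 18.8 kcal/mol, about the same; the 4-cyanophenyl member, 20.4 kcal/mol.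

B: Does the reaction energy go along with the barrier here?

A: Among the four members, in every pair that differs in both, the lower barrier in electronic energy above the reactant at its lowest located minimum at ωB97M-V/def2-TZVP//B3LYP-D3(BJ)/def2-SVP in the gas phase goes with the lower reaction energy between the reactant and the product, each at its lowest located minimum; in one further pair the barrier differs though the reaction energy does not.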